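`O=[C:1]=[C:6](Cl)Cl.C1[CH:3]=[CH:8]1`

Two chlorine atoms sit on C6 of the ketene, and C1 next to it carries the oxygen, while C3 and C8 of the small ring each carry one hydrogen and share one methylene group as a neighbour: `O=[C:1]=[C:6](Cl)Cl.C1[CH:3]=[CH:8]1>>O=[C:1]1[C:6](Cl)(Cl)[C@@H:8]2C[C@H:3]12`. As drawn, from left to right, this step is a [2+2] cycloaddition of a ketene with an alkene to a cyclobutanone.

The ketene here is dichloroketene, a chain of three heavy atoms, the oxygen, C1 and C6, joined by two double bonds, with both chlorines at the C6 end. C1 bears neither hydrogen nor chlorine; its only neighbours are the oxygen and C6. The alkene is cyclopropene, a three-membered ring of C3, C8 and the methylene carbon, with the double bond between C3 and C8. As drawn, C3 and C8 carry the same groups, whereas the two carbons of the ketene differ.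

Two bonds form in this step. C6-C8 forms, joining the carbon with the two chlorines to one alkene carbon. C1-C3 forms, joining the carbon with the oxygen to the other alkene carbon. The C6-C1 double bond drops to a single bond, and the C3-C8 double bond drops to a single bond. The carbon-oxygen double bond at C1 is drawn on both sides of the arrow, and the methylene carbon belongs to none of the bonds that change.

New in the product is a four-membered ring of C1, C6, C8 and C3, fused to the three-membered ring along C3-C8. C1 is now a ketone carbon, C6 a saturated carbon with its two chlorines, and C3 and C8 are the two fusion carbons, each with one hydrogen.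

On geometries from B3LYP-D3(BJ)/def2-SVP throughout: electronic energies in the gas phase, with barriers from the separated molecules. This step's barrier reads 13.5 kcal/mol at B3LYP-D3(BJ)/def2-SVP and 15.7 kcal/mol at B3LYP-D3(BJ)/def2-TZVP, a move by +2.2 kcal/mol. The 86 steps of its class computed alike show +2.9 kcal/mol in the median for that change, eight of ten between +2.0 kcal/mol and +4.0 kcal/mol: this step lies inside that span. In eight of ten or more of these steps the class's median, added to the barrier at B3LYP-D3(BJ)/def2-SVP, gave the barrier at B3LYP-D3(BJ)/def2-TZVP to within 1.1 kcal/mol: on a next step of the class computed alike allow for that much. Tried on this step: 16.4 kcal/mol expected, 15.7 kcal/mol found at B3LYP-D3(BJ)/def2-TZVP: off by 0.7 kcal/mol, inside the allowance.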